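On seeing `c12C[C@H](CCc1nc(NC(=O)C[C@](OC)([O-:6])[NH+:2]1CCCC1)s2)NC(=O)c1cc2ccccc2[nH]1.c1ccc[c:7](=[O:5])[nH:4]1>>C(c1[nH]c2c(cccc2)c1)(=O)N[C@H]1CCc2nc(sc2C1)NC(=O)C[C@]([N:2]1CCCC1)(OC)[OH:6].[OH:5][c:7]1[n:4]cccc1`, the forecaster thought that the pyridone should act as a shuttle working at both ends.

As drawn, the step is a proton relay via 2-pyridone that turns a zwitterionic tetrahedral adduct into the neutral form.

In the substrate one carbon carries O6, with a negative charge, and N2, with a positive charge and H2. The same carbon also carries a methoxy group and a side chain. In the pyridone N4 carries H4, and C7 carries O5. Two bonds form, O6-H4 and H2-O5, and two break, N2-H2 and N4-H4. In the products the carbon carries a neutral hydroxyl group and a neutral nitrogen, O5 carries the former H2, and O5-C7 becomes a single bond.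

The forecaster thought that the nitrogen and oxygen of the pyridone should span the oxygen and nitrogen on the tetrahedral carbon. The forecaster judged charge separation across a single carbon to be very costly in the gas phase, so it expected the neutralisation to be strongly downhill. The forecaster judged the bare alkoxide to be a powerful base and the ammonium a fairly strong acid. The forecaster reasoned that only slight squeezing of the heavy atoms should be needed, and it concluded with one figure for the barrier.

The forecaster then had to picture the transition state. The forecaster reasoned that the pull of the alkoxide should be the driving force. It expected H4 to leave N4 early, with N4-H4 clearly stretched at the saddle point. The forecaster thought that H2 should move too because O5 should become a strong base. It expected that proton to shift less than H4. The forecaster argued that a strongly downhill step should also favour an early transition state, so it expected N2-H2 to be only moderately stretched.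

Structures and energies were computed with OrbMol v2, a neural network potential. Values are gas-phase free energy (low modes after Grimme, at 298 K and 1 atm), counted from the reactant-side minimum; at the reactant end the molecules lie together as one complex.

The step as a whole comes out with a -2.7 kcal/mol reaction energy between the minima at either end, where the products lie together as one complex. The saddle point comes with a 1.5 kcal/mol barrier. The blind guess of 3.0 kcal/mol for the barrier lay 1.5 kcal/mol too high. The barrier counts from one arrangement and conformer of the partners, and a lower one may exist.

Now the two bonds that form. The products have an O6-H4 separation of 0.99 Å at the product end, next to H2-O5 at 1.00 Å in the path's last minimum. The saddle point gives the other picture of the same pair: H2-O5 at the saddle point, 1.43 Å, is longer than O6-H4, 1.16 Å.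

Wiberg bond orders come from GFN2-xTB. The saddle point has O6-H4 with a bond order of 0.50 at the saddle, beside H2-O5 with a bond order of 0.23. Inside the pyridone ring unit, the computation returns O5-C7 with a bond order of 1.38.

The two bonds that break come next. The saddle point has N2-H2 with a bond order of 0.65, beside N4-H4 with a bond order of 0.37. In lengths, N4-H4 in the transition structure, 1.34 Å, is longer than N2-H2, 1.12 Å.

Take the substrate's nitrogen. The reactants have N2-H2 at 1.05 Å at the start of the path. The computed saddle point has N2-H2 at 1.12 Å in the transition state. The forecast of 1.20 Å for N2-H2 was 0.08 Å too long.

Then the pyridone's nitrogen. Its reactant structure has an N4-H4 length of 1.05 Å at the path's start. The saddle point shows an N4-H4 length of 1.34 Å at the transition state. The guess of 1.32 Å for N4-H4 ended up 0.02 Å too short. The potential stands in for ωB97M-V in def2-TZVPD. To agree with DFT on like steps, the energy of the saddle point was lowered by three tenths of a kcal/mol.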